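The ring of atoms in which the bonds change comes out of this reaction: `C[CH:7]=[N+:9]=[N-:4].C/[N:8]=[CH:6]/CC(F)F>>C[C@H:7]1[N:9]=[N:4][N:8](C)[C@@H:6]1CC(F)F`.

The step drawn here, read from left to right, is a 1,3-dipolar cycloaddition of a diazo compound to an imine.

What are the two molecules? The diazo compound is a chain of three atoms, C7, N9 and N4, joined by double bonds. C7 carries a methyl group and a hydrogen, N9 a formal positive charge and N4 a formal negative charge. The imine has its double bond between C6 and N8. N8 carries a methyl group; C6 carries a hydrogen and a difluoroethyl group, its methylene end on C6.

Which atoms make up the ring? At the saddle point the reacting atoms C7, N9, N4, N8 and C6 form a ring of five atoms.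

Which bonds change? Two bonds form: C7-C6 forms between the two carbons, and N4-N8 forms between the two nitrogens. C7-N9 drops to a single bond, and C6-N8 drops to a single bond.

What is new in the product? It carries a ring closed by the two new bonds. Both formal charges are gone, N8 bears three single bonds, and C7 and C6 are stereocentres, each with its hydrogen.

One level throughout, B3LYP-D3(BJ)/def2-SVP, gas phase, geometries and harmonic frequencies included; in this class two molecules meet at the saddle point; each barrier is taken from the separated molecules.

The energy that vibrations keep at absolute zero, the zero-point energy, differs between starting point and saddle point: that difference is added to the electronic barrier.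

This step's barrier is 11.2 kcal/mol in electronic energy and 13.1 kcal/mol with zero-point energy: a correction of +1.9 kcal/mol.

The class is counted over 67 steps: their median correction is +1.7 kcal/mol, and four in five of them fall between +1.3 kcal/mol and +2.1 kcal/mol; the step told here lies inside that range.

For a further step of the class: its electronic barrier plus 1.7 kcal/mol, margin 0.4 kcal/mol: enough in at least four of five counted steps.

This step's own sum, 12.9 kcal/mol, misses the computed 13.1 kcal/mol by 0.2 kcal/mol: inside the margin.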